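`CC(C)[N:9]=[N+:3]=[N-:5].C[C:6](C1CC1)=[CH2:4]`

The ring of atoms in which the bonds change holds five members, N9, N3, N5, C4 and C6, in the reaction `CC(C)[N:9]=[N+:3]=[N-:5].C[C:6](C1CC1)=[CH2:4]>>CC(C)[N:9]1[N:3]=[N:5][CH2:4][C@@:6]1(C)C1CC1`. As drawn, from left to right, this step is a 1,3-dipolar cycloaddition of an azide to an alkene.

The azide chain runs N9, N3, N5. N9 carries the isopropyl group, and N5 stands at the terminal position of the chain. As drawn, N3 bears a formal positive charge and N5 a formal negative charge. The alkene has a methylene end, C4, and a second end, C6, which carries a methyl group and a cyclopropyl group. In the drawn product N9 is joined to C6 and N5 to C4. Two bonds form, N9-C6 and N5-C4, so the five atoms close into one ring. C6-C4 drops to a single bond, and N9-N3 drops to a single bond. In the drawn ring, N3 and N5 are joined by a double bond and the formal charges are gone. C6 ends up with four different groups on it, the ring nitrogen N9, the ring carbon C4, the methyl group and the cyclopropyl group, so it is a stereocentre.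

For the energies that come next, unless something else is named, barriers are counted from the complex of the two partners and given in electronic energy, in the gas phase, at B3LYP-D3(BJ)/def2-SVP. For the bonds, by bond order is meant the Wiberg bond order in the IAO basis.

The pairs of atoms to watch along the path are N9 with C6 and N5 with C4. 24% into the stretch of the path in which the bonds change, the electronic energy at B3LYP-D3(BJ)/def2-SVP in the gas phase stands at 16.7 kcal/mol above the complex of the two partners; N9-C6 is 2.35 Å long (bond order 0.13), N5-C4 is 2.34 Å long (0.17). Where on this path does the transition state lie? 43% of the stretch of the path in which the bonds change lies before the transition state. How high does it stand? The saddle point carries a 19.4 kcal/mol barrier in electronic energy above the complex of the two partners at B3LYP-D3(BJ)/def2-SVP in the gas phase. Beside it stands a 24.8 kcal/mol barrier in electronic energy above the complex of the two partners at ωB97M-V/def2-TZVP//B3LYP-D3(BJ)/def2-SVP in the gas phase. How far have the two forming bonds come at that saddle point? The two forming bonds have made 34% of their change in bond order at the transition state, on average: by that measure (under 40% early, over 60% late) it is early; where it lies on the way, in per cent of the stretch, is another measure. Along the path the bonds change in one stage.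

N9-C6 and N5-C4 are the bonds to read once more, now on the product side of the saddle point. 74% into the stretch of the path in which the bonds change, the electronic energy at B3LYP-D3(BJ)/def2-SVP in the gas phase stands at 7.6 kcal/mol above the complex of the two partners; N9-C6 is 1.93 Å long (bond order 0.62), N5-C4 is 1.71 Å long (0.82). At 74% of that stretch the path is not yet at its end: the energy there lies 28.2 kcal/mol above the minimum at the product end of the path. The step as a whole comes out with a reaction energy that comes to -20.6 kcal/mol in electronic energy between the minima at the two ends of the path at B3LYP-D3(BJ)/def2-SVP in the gas phase.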